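Student: How high would you guess the barrier for `C[CH2:7][CH2:3][CH2:6][C:8]#[CH:1]>>C[CH:7]=[CH2:3].[CH2:1]=[C:8]=[CH2:6]`, and what does its transition state look like?

Tutor: Let me take you through a blind attempt. On seeing the structures, the forecaster thought of a fragmentation running through a ring. You can trace that ring in the drawing. H7 sits on C7, and C7 is bonded to C3. C3 is bonded to C6, C6 to C8, and C8 to the terminal alkyne carbon C1. Six atoms make up the ring once H7 reaches across to C1. The changes are then fixed by the drawn structures. C1-H7 forms. C7-H7 breaks. C3-C6 breaks, and this cuts the chain `[CH:1]#[C:8][CH2:6][CH2:3][CH2:7]C` into `[CH2:3]=[CH:7]C` and `[CH2:1]=[C:8]=[CH2:6]`. C7-C3 rises to a double bond, and C6-C8 rises to a double bond. The triple bond between C8 and C1 becomes the other double bond of the second fragment.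

Now the reasoning toward the height of the climb. The forecaster reasoned that a carbon-carbon single bond and a bond from carbon to hydrogen would have to be given up while only pi bonds come back, which is mistaken, since the C1-H7 sigma bond also forms. It thought that the cumulated diene among the products should be costlier than an ordinary alkene. The forecaster held that the methyl group on C7 would help a little, and that the alkyne should take up the hydrogen readily. On balance a high barrier was expected.

For the geometry, the forecaster pictured all the changes happening in one balanced motion. It expected C3-C6 to be stretched beyond a single bond yet still short of separation. H7 was expected to sit roughly midway between C7 and C1. The forecaster argued that the energy cost of the products would pull the saddle point toward them, but that the ring should keep things balanced. A central transition state was the guess.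

Now to the calculation, beginning with the geometry. The chain starts with C7-H7 measuring 1.10 Å at the reactant end of the path and C3-C6 measuring 1.54 Å. The calculation gives lengths of 1.28 Å for C1-H7 and 1.48 Å for C7-H7 and 2.07 Å for C3-C6 at the transition state. To judge how the bonds stand we need bond orders, and by bond order is meant the Wiberg bond order in the IAO basis, by charge the IAO charge, at B3LYP-D3(BJ)/def2-SVP. The calculation finds a C1-H7 bond order of 0.54 at the transition state, a C7-H7 bond order of 0.38 and a C3-C6 bond order of 0.50. As for the hydrogen transfer, C7-H7 and C1-H7 are about equally far along at the transition state. For the three bonds as a group, on average the three forming and breaking bonds stand at 56% of their change in bond order at the transition state. On the course of the whole event, along the path the bonds change in one stage.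

Next the energies, and a convention is needed for them: the level is ωB97M-V/def2-TZVP//B3LYP-D3(BJ)/def2-SVP in the gas phase and the energies are given in electronic energy, unless something else is named; a barrier is counted from the minimum at the reactant end of the path. The calculation gives a 61.3 kcal/mol barrier in electronic energy above the minimum at the reactant end of the path at ωB97M-V/def2-TZVP//B3LYP-D3(BJ)/def2-SVP in the gas phase. For the two fragments it gives a reaction energy of 20.8 kcal/mol in electronic energy between the minima at the two ends of the path at ωB97M-V/def2-TZVP//B3LYP-D3(BJ)/def2-SVP in the gas phase.

Now we can go through the guesses one at a time. On the climb, the blind forecast of 59.0 kcal/mol for the barrier in electronic energy above the minimum at the reactant end of the path at ωB97M-V/def2-TZVP//B3LYP-D3(BJ)/def2-SVP in the gas phase came out 2.3 kcal/mol too low. On the breaking bond to hydrogen, the blind forecast of 1.38 Å for C7-H7 at the transition state came out 0.10 Å too short, which counts as a hit. On the breaking carbon-carbon bond, the forecast of 2.15 Å for C3-C6 came out 0.08 Å too long, which counts as a hit. On the place of the saddle point along the path, the blind forecast that the transition state would be central holds: this is a central transition state.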